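The question is what changes at the atoms of the step `COc1cccc([C:4]2=[C:5](Cl)[C@@H:3]3CC[C@H:1]2[C:8]3=[O:9])c1>>COc1cccc([C:4]2=[CH:1]CC[CH:3]=[C:5]2Cl)c1.[C-:8]#[O+:9]`, and how this step stands within its class. C4 carries a meta-methoxyphenyl group and C5 carries a chlorine atom, and these two carbons share the double bond of the reactant. Next to them stand C1, bonded to C4, and C3, bonded to C5; each of these two carbons bears one hydrogen and is bonded to the carbonyl carbon C8, whose oxygen is O9.

The step drawn here, read from left to right, is a cheletropic loss of carbon monoxide from a cyclic ketone to a diene.

The reactant `COc1cccc([C:4]2=[C:5](Cl)[C@@H:3]3CC[C@H:1]2[C:8]3=[O:9])c1` is a bicyclic ketone: C8 forms a one-atom bridge between C1 and C3, and two methylene groups link C1 and C3 by a second route. Two molecules stand on the product side. The first, `COc1cccc(C2=CCCC=C2Cl)c1`, is a six-membered carbon ring with two double bonds and no carbonyl group. The second, `[C-:8]#[O+:9]`, is carbon monoxide, drawn with a triple bond between C8 and O9, a negative formal charge on C8 and a positive one on O9.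

C3-C8 breaks and C1-C8 breaks. No pair of atoms that is unbonded in the reactant is bonded in the products. C3-C5 rises to a double bond, C4-C1 rises to a double bond, and C5-C4 drops to a single bond. C4 and C5 are the inner carbons of the diene, and C1 and C3 are its outer carbons.

Electronic energies in the gas phase are used throughout; both levels are run on one set of geometries, from B3LYP-D3(BJ)/def2-SVP; by reaction energy is meant the difference between the separate, relaxed molecules of the two sides. This step's reaction energy is 7.7 kcal/mol at M06-2X/def2-TZVP and 9.7 kcal/mol at ωB97M-V/def2-TZVP: a shift of +2.0 kcal/mol. Within the class, over 454 counted steps, the median shift is +1.8 kcal/mol, with eight of ten between +1.0 kcal/mol and +2.6 kcal/mol; this step is among those counted and lies inside that span. Given a further step of the class, add 1.8 kcal/mol to the value at M06-2X/def2-TZVP, and the result estimates its reaction energy at ωB97M-V/def2-TZVP, give or take 0.8 kcal/mol, that span's farthest reach from its median; what the margin covers is the shift's spread among the counted steps, not the error of either level. On this step: 7.7 kcal/mol plus 1.8 kcal/mol gives 9.5 kcal/mol, against 9.7 kcal/mol at ωB97M-V/def2-TZVP; the difference, 0.2 kcal/mol, is inside the margin.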